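`C[B:7](C)[O:4][C:1](C1CCC1)=[CH2:2].[CH2:5]=[O:3]`

What changes between the two sides of this step, and what does each molecule look like there?

The ring of atoms in which the bonds change has six members, B7, O4, C1, C2, C5 and O3, and these labels stand on the atoms of this reaction: `C[B:7](C)[O:4][C:1](C1CCC1)=[CH2:2].[CH2:5]=[O:3]>>C[B:7](C)[O:3][CH2:5][CH2:2][C:1](C1CCC1)=[O:4]`. As drawn, from left to right, this step is an aldol addition of a boron enolate to an aldehyde over a ring of six in which boron passes from the enolate's oxygen to the aldehyde's.

Two molecules stand on the left. The enolate `[CH2:2]=[C:1]([O:4][B:7](C)C)C1CCC1` has a double bond between C1 and C2, which makes C2 a methylene end, and O4 links C1 to B7. The aldehyde `[CH2:5]=[O:3]` is formaldehyde, with C5 doubly bonded to O3. One molecule stands on the right, `C[B:7](C)[O:3][CH2:5][CH2:2][C:1](=[O:4])C1CCC1`, a ketone whose carbonyl group is C1 and O4, with a chain of C2 and C5 running from C1 to O3, and B7 on O3.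

Two bonds are new on the product side: C2-C5, between the methylene end of the enolate and the carbon of the aldehyde, and B7-O3, between boron and the oxygen of the aldehyde. One bond is gone: O4-B7 breaks. C1-O4 rises to a double bond, C2-C1 drops to a single bond, and O3-C5 drops to a single bond. C1 carries a cyclobutyl ring, a carbocycle of four atoms, and B7 carries two methyl groups.

For both reaction energies the reactant side's energy is taken off the product side's: a difference between the separate, relaxed molecules of the two sides; the geometries, the harmonic frequencies and the energies all come from one level, B3LYP-D3(BJ)/def2-SVP in the gas phase; in this class two molecules become one; for the free energies every species is an ideal gas at 1 atm and 298.15 K; the entropy term is minus the temperature times the change of entropy, product side less reactant side, a plus sign for entropy lost. A correction of +14.9 kcal/mol leads from this step's reaction energy of -37.0 kcal/mol in electronic energy to -22.1 kcal/mol in free energy. One molecule is left where two moved and turned freely, their lost motion now vibration: the entropy term alone comes to +11.2 kcal/mol; beside the entropy term stands +3.7 kcal/mol of zero-point energy and thermal enthalpy. Over 30,148 computed steps of every class in which two molecules become one (up to 28 non-hydrogen atoms), the median correction is +18.1 kcal/mol, four in five from +16.0 kcal/mol to +19.8 kcal/mol; a step of an unknown class can go by the rule by the count of molecules: add 18.1 kcal/mol to its electronic reaction energy, with a margin of 2.1 kcal/mol. That count is mostly of cycloadditions, though, and a whole class of any kind can lie outside its margin, often at about 15 kcal/mol. Within the class, over 70 counted steps, the correction has its median at +16.3 kcal/mol; +15.0 kcal/mol to +16.9 kcal/mol holds four of five; this step's own correction lies under that range. The class's own rule puts the reaction energy in free energy of a further step of the class at its electronic reaction energy plus 16.3 kcal/mol, margin 1.3 kcal/mol, the greatest distance from the median inside that range; at least four in five of the counted steps lie within it; neither margin says how accurate a reaction energy is at this level: each measures the spread of the correction. On this step the rule by the count of molecules gives -18.9 kcal/mol against -22.1 kcal/mol computed: 3.2 kcal/mol apart, outside the count's margin of 2.1 kcal/mol. With the class known, -37.0 kcal/mol plus 16.3 kcal/mol comes to -20.7 kcal/mol, which leaves 1.4 kcal/mol to the computed -22.1 kcal/mol, outside the class's margin of 1.3 kcal/mol; here the class's rule comes nearer.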